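Note to self: read the groups off the drawing before touching any energy, here in `COC(=O)[c:7]1c(=O)o[cH:9][cH:8][cH:5]1.CS[C:1](C)=[CH2:2]>>COC(=O)[C@:7]12C(=O)O[C@H:9]([CH:8]=[CH:5]1)[CH2:2][C@:1]2(C)SC`. C7 carries the methyl ester and sits next to the ring carbonyl. C9 is a ring carbon with one hydrogen, bonded directly to the ring oxygen. On the other partner, C1 carries a methyl group and the methylthio group, and C2 is a methylene end. Two bonds form, C7-C1 and C9-C2. In the ring, C5-C8 rises to a double bond, while C7-C5 and C8-C9 each drop to a single bond. C1-C2 drops to a single bond as well.

The step drawn here, read from left to right, is a Diels-Alder reaction of a 2-pyrone with an alkene.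

Now the forecast. The forecaster reasoned that the ester and the ring carbonyl would drain electron density from the diene. It reasoned that the sulfur lone pair would push density onto C2. The forecaster expected this polarity to bring the barrier under that of a plain diene and alkene. For the overall energy, the forecaster reasoned that trading two pi bonds for two sigma bonds would be strongly favorable. It expected the loss of the pyrone's own stabilization to offset part of that gain. It also expected a cost from the new bridged bicycle and from the two adjacent quaternary carbons. The forecaster expected a clearly downhill step, short of what a reaction free of those costs would give.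

Convention for everything below: barriers are counted from the separated molecules; unless something else is named they are given in electronic energy, in the gas phase, at ωB97M-V/def2-TZVP//B3LYP-D3(BJ)/def2-SVP. The calculation places the saddle point at a barrier of 13.3 kcal/mol in electronic energy above the separated molecules at ωB97M-V/def2-TZVP//B3LYP-D3(BJ)/def2-SVP in the gas phase. As for the climb, the blind forecast of 19.0 kcal/mol for the barrier in electronic energy above the separated molecules at ωB97M-V/def2-TZVP//B3LYP-D3(BJ)/def2-SVP in the gas phase came out 5.7 kcal/mol too high.

That is the bare electronic number, so next come the other kinds of energy. Zero-point energy is the vibrational energy a molecule keeps even at absolute zero. With that term included, the step has a barrier of 14.8 kcal/mol in electronic energy with zero-point energy above the separated molecules at ωB97M-V/def2-TZVP//B3LYP-D3(BJ)/def2-SVP in the gas phase. Seen from the cheaper level, going from electronic energy to electronic energy with zero-point energy at B3LYP-D3(BJ)/def2-SVP in the gas phase raises the barrier, counted from the separated molecules, by 1.5 kcal/mol.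

Enthalpy comes next, with a barrier of 14.2 kcal/mol in enthalpy above the separated molecules at ωB97M-V/def2-TZVP//B3LYP-D3(BJ)/def2-SVP in the gas phase. Going from electronic energy to enthalpy at B3LYP-D3(BJ)/def2-SVP in the gas phase moves the barrier, counted from the separated molecules, by 0.9 kcal/mol, which counts as about the same.

The free energy is the next stop, and here the step has a barrier of 29.2 kcal/mol in free energy (harmonic, 1 atm) above the separated molecules at ωB97M-V/def2-TZVP//B3LYP-D3(BJ)/def2-SVP in the gas phase. Going from electronic energy to free energy (harmonic, 1 atm) at B3LYP-D3(BJ)/def2-SVP in the gas phase raises the barrier, counted from the separated molecules, by 15.9 kcal/mol. The low-mode treatment brings a barrier of 29.4 kcal/mol in free energy (low modes after Grimme, 1 atm) above the separated molecules at ωB97M-V/def2-TZVP//B3LYP-D3(BJ)/def2-SVP in the gas phase.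

The standard state is the remaining thing to change, which gives a barrier of 27.3 kcal/mol in free energy (harmonic, 1 M) above the separated molecules at ωB97M-V/def2-TZVP//B3LYP-D3(BJ)/def2-SVP in the gas phase. With both changes in place, the step has a barrier of 27.5 kcal/mol in free energy (low modes after Grimme, 1 M) above the separated molecules at ωB97M-V/def2-TZVP//B3LYP-D3(BJ)/def2-SVP in the gas phase.

Now where the step leads. The step has a -27.9 kcal/mol reaction energy in electronic energy between the separate, relaxed molecules of the two sides at ωB97M-V/def2-TZVP//B3LYP-D3(BJ)/def2-SVP in the gas phase. The blind forecast of -24.0 kcal/mol for the reaction energy in electronic energy between the separate, relaxed molecules of the two sides at ωB97M-V/def2-TZVP//B3LYP-D3(BJ)/def2-SVP in the gas phase came out 3.9 kcal/mol too high. The path has a -19.3 kcal/mol reaction energy in electronic energy between the minima at the two ends of the path at ωB97M-V/def2-TZVP//B3LYP-D3(BJ)/def2-SVP in the gas phase. The same path has a -11.3 kcal/mol reaction energy in electronic energy between the minima at the two ends of the path at B3LYP-D3(BJ)/def2-SVP in the gas phase.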